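`CC[C:2]#[N+:1][CH2-:9].C[Se][CH:6]=[CH2:4]`

What does exchanging the methylseleno group on C6 in `CC[C:2]#[N+:1][CH2-:9].C[Se][CH:6]=[CH2:4]>>CC[C:2]1=[N:1][CH2:9][C@H:6]([Se]C)[CH2:4]1` for a methylcarbamoyl group do to the barrier and to the transition state?

Two bonds have to form, C2-C4 and C9-C6, while C4-C6 drops to a single bond and N1-C2 drops from a triple to a double bond. The same two bonds form in the methylcarbamoyl member, `CC[C:2]#[N+:1][CH2-:9].CNC(=O)[CH:6]=[CH2:4]>>CC[C:2]1=[N:1][CH2:9][C@H:6](C(=O)NC)[CH2:4]1`. The partner `[CH2-:9][N+:1]#[C:2]CC` stands unchanged in both members and supplies C2 and C9, joined through N1. The varied partners, `[CH2:4]=[CH:6][Se]C` and `[CH2:4]=[CH:6]C(=O)NC`, supply C4 and C6. Each product, `CC[C:2]1=[N:1][CH2:9][C@H:6]([Se]C)[CH2:4]1` and `CC[C:2]1=[N:1][CH2:9][C@H:6](C(=O)NC)[CH2:4]1`, holds a five-membered ring. The varied group sits directly on C6, an atom that gains a bond in C9-C6. C4, the other carbon of that double bond, bears hydrogen alone.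

Two things are open. How much does the barrier change from one member to the other? And at the transition state, how far apart are the atoms of each new bond, and how far has each bond come?

Unless the sentence names something else, read every energy as electronic energy at ωB97M-V/def2-TZVP on geometries from B3LYP-D3(BJ)/def2-SVP in the gas phase and every barrier as measured from the separated molecules. In the calculation, going from the methylseleno member to the methylcarbamoyl member lowers the barrier in electronic energy above the separated molecules at ωB97M-V/def2-TZVP//B3LYP-D3(BJ)/def2-SVP in the gas phase by 5.1 kcal/mol, from 4.6 kcal/mol to -0.5 kcal/mol.

The transition states come next, one bond at a time. Bond orders are Wiberg bond orders in the IAO basis, at B3LYP-D3(BJ)/def2-SVP. The group was changed on C6, and C9-C6 is the bond that ends there. The next thing to ask is how long this bond is at each saddle point. C9-C6 at the transition state of the methylcarbamoyl member, 2.76 Å, is longer than that bond at the transition state of the methylseleno member, 2.62 Å. How much of its change in bond order has it made? In the optimised structures, C9-C6 has covered 20% of the way to its product bond order at the transition state of the methylseleno member, and C9-C6 has covered 15% of the way to its product bond order at the transition state of the methylcarbamoyl member.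

The other new bond, C2-C4, lies one atom away from the varied group, with C4 bonded to C6. How does its length compare across the pair? C2-C4 at the transition state of the methylseleno member, 2.38 Å, is longer than that bond at the transition state of the methylcarbamoyl member, 2.34 Å. And its progress? The share of its change in bond order that C2-C4 has made at the transition state of the methylseleno member, 25%, and that at the transition state of the methylcarbamoyl member, 24%, are about the same. Taking the methylseleno member on its own, C2-C4 and C9-C6 are about equally far along at the transition state of the methylseleno member. As for the place on the path, the transition state is early in both members.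

Where does the step end in each member? The reaction energy in electronic energy between the separate, relaxed molecules of the two sides at ωB97M-V/def2-TZVP//B3LYP-D3(BJ)/def2-SVP in the gas phase for the methylseleno member, -78.7 kcal/mol, and that for the methylcarbamoyl member, -78.6 kcal/mol, are about the same. A second pair of barriers comes from the method used for the geometries: the barrier in electronic energy above the separated molecules at B3LYP-D3(BJ)/def2-SVP in the gas phase for the methylcarbamoyl member, -3.3 kcal/mol, is lower than that for the methylseleno member, 2.3 kcal/mol.

Does the C9-C6 distance at the transition state go along with the barrier in this pair?

In this pair the lower barrier in electronic energy above the separated molecules at ωB97M-V/def2-TZVP//B3LYP-D3(BJ)/def2-SVP in the gas phase goes with the longer C9-C6 distance at the transition state.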